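Let us put the step on the board: `CC(C)(C)/[CH:7]=[N+:8](/C)[O-:6].O=[N+]([O-])[CH:5]=[CH2:2]>>CC(C)(C)[C@H:7]1[N:8](C)[O:6][CH2:2][C@H:5]1[N+](=O)[O-]`.

Two bonds have to be made, C7-C5 and O6-C2. Nothing is drawn as broken outright; C7-N8 drops to a single bond, and C5-C2 drops to a single bond. Look at what these atoms carry. C7 bears the tert-butyl group and one hydrogen, N8 bears a methyl group and a formal plus charge, and O6 bears a formal minus charge. On the other molecule, C5 bears the nitro group and C2 is the methylene end. Joining C7 to C5 and O6 to C2 closes a ring of five atoms in the product, running C7, N8, O6, C2, C5, and the formal charges on N8 and O6 are gone. The step drawn here, read from left to right, is a 1,3-dipolar cycloaddition of a nitrone to an alkene.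

The transition state of this step is exo, and at the saddle point the reacting atoms form a ring of five atoms. The saddle point and the minima on both sides are optimised at B3LYP-D3(BJ)/def2-SVP. Every other level on our board is a single point on those geometries. So two questions stand open. How high is the saddle point at each level? And how far do the numbers differ from one level to the next?

We need an energy now. Unless something else is named, barriers are counted from the separated molecules and given in electronic energy, in the gas phase, at B3LYP-D3(BJ)/def2-SVP. We begin with the level of the geometry, where the calculation gives a barrier of 6.3 kcal/mol in electronic energy above the separated molecules at B3LYP-D3(BJ)/def2-SVP in the gas phase. Now we keep the structures and change the level: a single point gives a barrier of 10.6 kcal/mol in electronic energy above the separated molecules at PBE0-D3(BJ)/def2-TZVP//B3LYP-D3(BJ)/def2-SVP in the gas phase. The next single point on those structures brings a barrier of 12.0 kcal/mol in electronic energy above the separated molecules at ωB97X-D/6-311+G(d,p)//B3LYP-D3(BJ)/def2-SVP in the gas phase.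

Now the other end of the step, the product `CN1OC[C@@H]([N+](=O)[O-])[C@H]1C(C)(C)C` against the separated reactants. For this end we write down a -26.8 kcal/mol reaction energy in electronic energy between the separate, relaxed molecules of the two sides at B3LYP-D3(BJ)/def2-SVP in the gas phase. Beside it, in the same order of levels, stands a -26.9 kcal/mol reaction energy in electronic energy between the separate, relaxed molecules of the two sides at PBE0-D3(BJ)/def2-TZVP//B3LYP-D3(BJ)/def2-SVP in the gas phase. The third entry on the board is a -27.9 kcal/mol reaction energy in electronic energy between the separate, relaxed molecules of the two sides at ωB97X-D/6-311+G(d,p)//B3LYP-D3(BJ)/def2-SVP in the gas phase.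

Back to the barriers, and to our second question: how far apart do the levels lie? With B3LYP-D3(BJ)/def2-SVP as the reference, PBE0-D3(BJ)/def2-TZVP//B3LYP-D3(BJ)/def2-SVP gives a barrier, counted from the separated molecules, that is 4.3 kcal/mol higher, in electronic energy in the gas phase. Taking the remaining level the same way, with B3LYP-D3(BJ)/def2-SVP as the reference, ωB97X-D/6-311+G(d,p)//B3LYP-D3(BJ)/def2-SVP gives a barrier, counted from the separated molecules, that is 5.7 kcal/mol higher, in electronic energy in the gas phase.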